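`C=C[N:1]=[N+:4]=[N-:7].C[C:9]#[C:3]c1cccnc1>>C=C[n:1]1[n:4][n:7][c:9](C)[c:3]1-c1cccnc1`

`C=C[N:1]=[N+:4]=[N-:7].C[C:9]#[C:3]c1ccccn1>>C=C[n:1]1[n:4][n:7][c:9](C)[c:3]1-c1ccccn1`

Read from left to right, both reactions drawn here are of one class: each is a 1,3-dipolar cycloaddition of an azide to an alkyne.

Same in both: the azide, with a vinyl group on N1, N4 in the middle of the chain and N7 at its end, and an alkyne whose triple bond joins C3 and C9. C9 carries a methyl group every time. The 3-pyridyl member and the 2-pyridyl member share their bond changes as well: N1-C3 forms, N7-C9 forms, and no bond breaks as drawn. C3-C9 and N4-N7 stay on as bonds of the new ring. Note to self: the one group changed is the pyridyl ring on C3, so it sits directly on an atom that takes a new bond. In the 3-pyridyl member, one ring carbon stands between the attachment carbon and the ring nitrogen, which puts that nitrogen three bonds from C3. In the 2-pyridyl member, the attachment carbon is bonded directly to the ring nitrogen, which puts it two bonds from C3. Each product is a five-membered ring of three nitrogens and two carbons, a triazole. In both products the vinyl group remains on N1, the methyl group on C9 and the pyridyl ring on C3.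

No structure is optimised anew for the other kind of energy: geometries and harmonic frequencies are those of B3LYP-D3(BJ)/def2-SVP; the level B3LYP-D3(BJ)/def2-SVP and the gas phase hold for every barrier here; a barrier means, for both members, the height above the separated molecules; no lower barrier is named where the two lie within 1.0 kcal/mol; zero-point-corrected means that the zero-point energy of the harmonic vibrations is added to the electronic energy.

The 3-pyridyl member's barrier stands at 15.0 kcal/mol and the 2-pyridyl member's at 13.2 kcal/mol in electronic energy; the gap is 1.8 kcal/mol, and the lower barrier is the 2-pyridyl member's.

The barriers in the zero-point-corrected energy are 15.6 kcal/mol for the 3-pyridyl member and 13.9 kcal/mol for the 2-pyridyl member; the gap is 1.7 kcal/mol, and the lower barrier is the 2-pyridyl member's.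

From electronic energy to the zero-point-corrected energy the 3-pyridyl member's barrier moves by +0.6 kcal/mol and the 2-pyridyl member's by +0.7 kcal/mol; the 2-pyridyl member's barrier less the 3-pyridyl member's makes a gap of -1.8 kcal/mol before the change and of -1.7 kcal/mol after, a move of 0.1 kcal/mol.

For the 420 pairs counted in this class, which 327 reactions make up, a barrier's move has a median size of 0.7 kcal/mol, a gap's move one of 0.1 kcal/mol, and eight of ten gaps move by no more than 0.2 kcal/mol; of the 226 pairs whose gap is called in electronic energy, the order is kept in the zero-point-corrected energy by 208, turned round by none and too close to call for 18; this pair is one of those counted.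

As for a further pair of this class, take the gap in electronic energy as the estimate of the gap in the zero-point-corrected energy, usually to within 0.2 kcal/mol; a single barrier is another matter: its median move, 0.7 kcal/mol, is at least twice the gap's, 0.1 kcal/mol; the 0.2 kcal/mol comes from the spread of the gaps' moves and holds nothing of the error of the harmonic treatment.

This pair's own move of the gap, 0.1 kcal/mol, lies within the 0.2 kcal/mol of eight in ten; and the order stands: the lower barrier is the 2-pyridyl member's in electronic energy and in the zero-point-corrected energy.

How often such an estimate holds was counted on some computed cases of the class; for further cases it may hold less often.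

On the same geometries the more reliable ωB97M-V/def2-TZVP gives electronic barriers of 21.2 kcal/mol for the 3-pyridyl member and 20.3 kcal/mol for the 2-pyridyl member.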